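`CO/[CH:8]=[CH:3]/[C:6](C(F)(F)F)=[CH:7]\[CH3:2]`

As drawn, the methoxy group sits on C8, the trifluoromethyl group sits on C6, and C2 is a methyl carbon, with the chain C2, C7, C6, C3, C8 joining the two ends. The step is `CO/[CH:8]=[CH:3]/[C:6](C(F)(F)F)=[CH:7]\[CH3:2]>>CO[CH2:8]/[CH:3]=[C:6](/C(F)(F)F)[CH:7]=[CH2:2]`. H2-C2 breaks and H2-C8 forms, while C7-C6 and C3-C8 each drop to a single bond and C2-C7 and C6-C3 each rise to a double bond.

As drawn, from left to right, this step is a [1,5]-sigmatropic hydrogen shift.

The forecaster reasoned that the chain had to adopt an s-cis arrangement about C6-C3 to bring C2 and C8 close. It assumed that the reactant's lowest minimum would lack this arrangement, and that the cost of the twist would add to the barrier. The trifluoromethyl group was expected to change the barrier little. The forecaster reasoned that the methoxy group would raise the electron density at C8 (probably a mistake, as such a donor enriches the far carbon, C3, rather than its own) and would slightly ease the arrival of the hydrogen. For the product, it expected a position above the reactant. It argued that the oxygen would lose its conjugation with the diene, and, mistakenly, that the double bonds would carry less alkyl substitution, when in fact they lose a methyl group but gain a methoxymethyl group.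

The level is ωB97M-V/def2-TZVP//B3LYP-D3(BJ)/def2-SVP in the gas phase, the energies are given in electronic energy and a barrier is counted from the reactant at its lowest located minimum, unless something else is named. The calculation gives a 42.5 kcal/mol barrier at ωB97M-V/def2-TZVP//B3LYP-D3(BJ)/def2-SVP in the gas phase, in electronic energy, above the reactant at its lowest located minimum. The blind forecast of 36.0 kcal/mol for the barrier in electronic energy above the reactant at its lowest located minimum at ωB97M-V/def2-TZVP//B3LYP-D3(BJ)/def2-SVP in the gas phase turned out 6.5 kcal/mol too low.

The vibrational terms enter one at a time, and the first of them brings a 39.5 kcal/mol barrier at ωB97M-V/def2-TZVP//B3LYP-D3(BJ)/def2-SVP in the gas phase, in electronic energy with zero-point energy, above the reactant at its lowest located minimum. Thermal terms then give a 38.8 kcal/mol barrier at ωB97M-V/def2-TZVP//B3LYP-D3(BJ)/def2-SVP in the gas phase, in enthalpy, above the reactant at its lowest located minimum. Entropy enters next, with a 40.2 kcal/mol barrier at ωB97M-V/def2-TZVP//B3LYP-D3(BJ)/def2-SVP in the gas phase, in free energy (harmonic, 1 atm), above the reactant at its lowest located minimum.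

The treatment of low modes after Grimme places the entropy of each vibration between that of a harmonic oscillator and that of a free rotor, closer to the rotor the softer the vibration, while zero-point energy and enthalpy stay harmonic. With that treatment the saddle point stands at a 40.1 kcal/mol barrier at ωB97M-V/def2-TZVP//B3LYP-D3(BJ)/def2-SVP in the gas phase, in free energy (low modes after Grimme, 1 atm), above the reactant at its lowest located minimum. The change of standard state leaves a 40.2 kcal/mol barrier at ωB97M-V/def2-TZVP//B3LYP-D3(BJ)/def2-SVP in the gas phase, in free energy (harmonic, 1 M), above the reactant at its lowest located minimum and a 40.1 kcal/mol barrier at ωB97M-V/def2-TZVP//B3LYP-D3(BJ)/def2-SVP in the gas phase, in free energy (low modes after Grimme, 1 M), above the reactant at its lowest located minimum.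

The reactant end of the path is a starting point of its own, with a 42.4 kcal/mol barrier at ωB97M-V/def2-TZVP//B3LYP-D3(BJ)/def2-SVP in the gas phase, in electronic energy, above the minimum at the reactant end of the path.

The step carries an 8.8 kcal/mol reaction energy at ωB97M-V/def2-TZVP//B3LYP-D3(BJ)/def2-SVP in the gas phase, in electronic energy, between the reactant and the product, each at its lowest located minimum. The blind forecast of 6.0 kcal/mol for the reaction energy in electronic energy between the reactant and the product, each at its lowest located minimum at ωB97M-V/def2-TZVP//B3LYP-D3(BJ)/def2-SVP in the gas phase turned out 2.8 kcal/mol too low. The path has an 8.6 kcal/mol reaction energy at ωB97M-V/def2-TZVP//B3LYP-D3(BJ)/def2-SVP in the gas phase, in electronic energy, between the minima at the two ends of the path. The path also has a 10.2 kcal/mol reaction energy at B3LYP-D3(BJ)/def2-SVP in the gas phase, in electronic energy, between the minima at the two ends of the path.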